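Start with what sits on the reacting atoms. In `COC(=O)[C:1]#[N+:5][N-:3]C` the carbon C1 carries the ester group and is joined by a triple bond to N5, which bears the formal plus charge. N5 is joined in turn to N3, which bears the formal minus charge and a methyl group. The chain C1, N5, N3 therefore has an ester group at one end and a methyl group at the other. In `CCOC[C:8]#[CH:2]` the triple bond runs from C8 to C2. C8 carries the ethoxymethyl group, a methylene joined through oxygen to an ethyl group. C2, at the other end, carries a hydrogen and nothing else. The product as drawn is `CCOC[c:8]1[c:1](C(=O)OC)[n:5][n:3](C)[cH:2]1`.

As drawn, from left to right, this step is a 1,3-dipolar cycloaddition of a nitrile imine to an alkyne.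

Reading the labels across the arrow, two bonds form: C1-C8 and N3-C2. C1 and C8 end up as neighbours, so the ester group and the ethoxymethyl group stand on adjacent ring carbons. N3, with its methyl group, ends up bonded to C2, the carbon that bears the hydrogen. The drawn product has a ring of five atoms, three carbons and two nitrogens. C1-N5 and C8-C2, each triple as drawn on the left, are ring bonds on the right.

Those are the drawn facts. What the drawing leaves open is the energy along the way and where the atoms stand at the top of the climb. From here on, unless the sentence names something else, read every energy as electronic energy at B3LYP-D3(BJ)/def2-SVP in the gas phase and every barrier as measured from the complex of the two partners. Likewise, by bond order is meant the Wiberg bond order in the IAO basis.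

Where does the transition state lie? The transition state is reached at 22% of the stretch of the path in which the bonds change. At that point, look at C1-C8 and N3-C2: 22% of the way along the stretch of the path in which the bonds change, the electronic energy at B3LYP-D3(BJ)/def2-SVP in the gas phase lies 11.2 kcal/mol above the complex of the two partners; C1-C8 measures 2.36 Å (bond order 0.21), N3-C2 measures 2.42 Å (0.18).

How high is the climb? The calculation arrives at a barrier that comes to 11.2 kcal/mol above the complex of the two partners, in electronic energy at B3LYP-D3(BJ)/def2-SVP in the gas phase. Right beside it stands a barrier that comes to 12.6 kcal/mol above the complex of the two partners, in electronic energy at ωB97M-V/def2-TZVP//B3LYP-D3(BJ)/def2-SVP in the gas phase.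

Is the transition state early or late? Early or late is judged here by the bond orders: on average the two forming bonds have come 15% of their way at the transition state (early under 40%, late over 60%), which makes it early; the place on the way, in per cent of the stretch, is a second measure. The path runs in one stage.

Now return to C1-C8 and N3-C2: 49% of the way along the stretch of the path in which the bonds change, the electronic energy at B3LYP-D3(BJ)/def2-SVP in the gas phase lies 1.6 kcal/mol below the complex of the two partners; C1-C8 measures 1.98 Å (bond order 0.65), N3-C2 measures 2.12 Å (0.54).

The path goes on beyond the point at 49% of that stretch: the energy there is still 106.6 kcal/mol above the minimum at the product end of the path. For the whole step the calculation has a reaction energy that comes to -108.2 kcal/mol between the minima at the two ends of the path, in electronic energy at B3LYP-D3(BJ)/def2-SVP in the gas phase.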